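Start with what is on the drawing, `CO[C:9](=[CH2:5])[O:2][CH2:1][C:7](c1cccc([N+](=O)[O-])c1)=[CH2:4]`. C9 carries a methoxy group and is also bonded to O2, and O2 is joined to the methylene carbon C1. C1 is bonded to C7, and C7 bears a benzene ring with a nitro group in the meta position. At the two ends of the chain stand C5, double-bonded to C9, and C4, double-bonded to C7. Both are bare methylene carbons. The two substituents of note therefore sit on the middle carbons of their three-atom pieces, C9 and C7, and C5 and C4 carry nothing but hydrogen.

Now the change as drawn: `CO[C:9](=[CH2:5])[O:2][CH2:1][C:7](c1cccc([N+](=O)[O-])c1)=[CH2:4]>>CO[C:9]([CH2:5][CH2:4][C:7](c1cccc([N+](=O)[O-])c1)=[CH2:1])=[O:2]`. C5-C4 forms and O2-C1 breaks. C9-O2 rises to a double bond, which turns the carbon bearing the methoxy group into an ester carbonyl, and C1-C7 rises to a double bond. C5-C9 drops to a single bond and C7-C4 drops to a single bond. The result is `C=C(CCC(=O)OC)c1cccc([N+](=O)[O-])c1`, a methyl ester whose chain now ends in an alkene carrying the aryl ring.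

The fork here lies in shape alone. Both paths make and break these same bonds, and at the transition state the reacting atoms form a ring of six atoms. On one path that ring lies roughly as in the boat form of cyclohexane, and on the other roughly as in the chair form. The paths go by those names, boat and chair.

The forecaster pictured the chair as a staggered arrangement of the six atoms. It pictured the boat with C5-C4 and O2-C1 lying parallel and eclipsed, and it expected a poorer orbital alignment across that ring. The forecaster reasoned that the methoxy group on C9 and the aryl ring on C7 would change little between the two shapes, since central positions should differ little in demand. It reasoned that the nitro group would act on both transition states alike. The forecaster expected that the chair path would have the lower barrier, and that the gap would be of the usual size.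

Unless the sentence names something else, read every energy as electronic energy at ωB97M-V/def2-TZVP on geometries from B3LYP-D3(BJ)/def2-SVP in the gas phase and every barrier as measured from the reactant at its lowest located minimum. The blind forecast that the chair path would have the lower barrier holds: the barrier in electronic energy above the reactant at its lowest located minimum at ωB97M-V/def2-TZVP//B3LYP-D3(BJ)/def2-SVP in the gas phase on the boat path, 26.7 kcal/mol, is higher than that on the chair path, 23.4 kcal/mol. As to the size of the gap, the blind forecast of 5.0 kcal/mol for the gap by which the chair path would lie below the other, both barriers taken in electronic energy above the reactant at its lowest located minimum at ωB97M-V/def2-TZVP//B3LYP-D3(BJ)/def2-SVP in the gas phase, came out 1.7 kcal/mol too large, which counts as a hit.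

Stated as one figure, the barrier in electronic energy above the reactant at its lowest located minimum at ωB97M-V/def2-TZVP//B3LYP-D3(BJ)/def2-SVP in the gas phase of the chair path lies 3.3 kcal/mol below that of the boat path. On these barriers, the chair path is favoured over the boat path, of the paths computed. A second pair of barriers comes from the same calculation: the barrier in electronic energy above the reactant at its lowest located minimum at B3LYP-D3(BJ)/def2-SVP in the gas phase on the chair path, 20.3 kcal/mol, is lower than that on the boat path, 22.6 kcal/mol. Both paths end in the same product, and the reaction energy in electronic energy between the reactant and the product, each at its lowest located minimum at ωB97M-V/def2-TZVP//B3LYP-D3(BJ)/def2-SVP in the gas phase on the boat path, -36.2 kcal/mol, and that on the chair path, -36.2 kcal/mol, are about the same.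

Now back to the transition states themselves. Bond orders are Wiberg bond orders in the IAO basis, at B3LYP-D3(BJ)/def2-SVP. On how far each path has come, the transition state is early in both paths. The two paths are about the same in the O2-C1 distance, the share of its change in bond order that C5-C4 has made and the share of its change in bond order that O2-C1 has made, all at the transition state. The boat structure has C5-C4 at 2.44 Å and O2-C1 at 1.80 Å at the boat transition state. The chair structure has C5-C4 at 2.37 Å and O2-C1 at 1.80 Å at the chair transition state. Where the two paths part is the new bond: C5-C4 at the boat transition state, 2.44 Å, is longer than that bond at the chair transition state, 2.37 Å.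

Does the C5-C4 distance at the transition state go along with the barrier here?

In this pair the lower barrier in electronic energy above the reactant at its lowest located minimum at ωB97M-V/def2-TZVP//B3LYP-D3(BJ)/def2-SVP in the gas phase goes with the shorter C5-C4 distance at the transition state.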